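Look at the two molecules as drawn, and start with the groups around the reacting atoms. In `COC(=O)[C:8](C#N)=[N+:5]=[N-:9]` the carbon C8 carries an ester group and a cyano group, and it is joined to N5, with N9 at the end of the nitrogen pair. In `[CH2:1]=[C:6](C)C#N` the carbon C6 carries a methyl group and a cyano group, and its double bond runs to the methylene end, C1.

What has to happen? Two bonds form, C8-C1 and N9-C6. C8-N5 drops to a single bond, and C1-C6 drops to a single bond. Count the atoms of the product `COC(=O)[C@:8]1(C#N)[CH2:1][C@:6](C)(C#N)[N:9]=[N:5]1` with me: C8, N5, N9, C6 and C1 make a ring of five atoms, and C8 and C6 each keep their groups.

Now to the calculation. At the saddle point the reacting atoms form a ring of five atoms, and the ester carbonyl group is s-trans to the reacting C8-N5 bond. This saddle point and the minima on both sides were optimised at B3LYP-D3(BJ)/def2-SVP. Every other level you meet today is a single point on those geometries: the structures stay as they are, and only the energy is worked out anew. What is open? How high is the barrier at each level, and how far does the number differ from one level to the next?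

The level is B3LYP-D3(BJ)/def2-SVP in the gas phase and the energies are given in electronic energy, unless something else is named; a barrier is counted from the separated molecules. The level of the geometries gives a barrier of 15.6 kcal/mol in electronic energy above the separated molecules at B3LYP-D3(BJ)/def2-SVP in the gas phase. What comes of the first single point? It yields a barrier of 14.4 kcal/mol in electronic energy above the separated molecules at B3LYP-D3(BJ)/6-31G(d)//B3LYP-D3(BJ)/def2-SVP in the gas phase. And the second? Here you read a barrier of 19.9 kcal/mol in electronic energy above the separated molecules at ωB97X-D/def2-SVP//B3LYP-D3(BJ)/def2-SVP in the gas phase.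

Now turn to the two ends of the step, product against starting molecules. The level of the geometries has a reaction energy in electronic energy between the separate, relaxed molecules of the two sides at B3LYP-D3(BJ)/def2-SVP in the gas phase that comes to -17.1 kcal/mol. The first single point brings a reaction energy in electronic energy between the separate, relaxed molecules of the two sides at B3LYP-D3(BJ)/6-31G(d)//B3LYP-D3(BJ)/def2-SVP in the gas phase that comes to -20.7 kcal/mol. The second brings a reaction energy in electronic energy between the separate, relaxed molecules of the two sides at ωB97X-D/def2-SVP//B3LYP-D3(BJ)/def2-SVP in the gas phase that comes to -23.8 kcal/mol.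

Back to the saddle point, then, and to the question of how far apart the barriers stand. Take the levels in the same order as before. Set against B3LYP-D3(BJ)/def2-SVP, B3LYP-D3(BJ)/6-31G(d)//B3LYP-D3(BJ)/def2-SVP lowers the barrier, counted from the separated molecules, by 1.2 kcal/mol, both in electronic energy in the gas phase. And for the remaining level, set against B3LYP-D3(BJ)/def2-SVP, ωB97X-D/def2-SVP//B3LYP-D3(BJ)/def2-SVP raises the barrier, counted from the separated molecules, by 4.3 kcal/mol, both in electronic energy in the gas phase.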